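Which groups sit on the reacting atoms of `C[C:6]([CH:8]=[CH2:5])=[CH2:3].Fc1cccc(C[CH:4]=[O:2])c1>>C[C:6]1=[CH:8][CH2:5][O:2][C@@H:4](Cc2cccc(F)c2)[CH2:3]1`? On the diene, C3 and C5 are the two methylene ends, C8 bears one hydrogen, and C6 bears a methyl group. On the aldehyde, C4 bears one hydrogen and a methylene joined to a fluorophenyl ring, and O2 is the carbonyl oxygen.

What has to change?

The step drawn here, read from left to right, is a hetero-Diels-Alder reaction of a diene with a heterodienophile.

C3-C4 forms and C5-O2 forms, so two new bonds join the molecules. C3-C6 and C8-C5 each drop to a single bond, C4-O2 drops to a single bond, and C6-C8 rises to a double bond. The product holds a ring of six atoms: C3, C4, O2, C5, C8 and C6.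

How high should the climb be? The forecaster reasoned that an aldehyde without a Lewis acid would face a large orbital energy gap with a simple hydrocarbon diene. It thought the methyl group on C6 would make C3 slightly more nucleophilic but would not greatly lower the barrier. The forecaster judged that the fluorophenyl ring would offer only a weak inductive pull across its methylene. It expected a barrier above that of a normal all-carbon cycloaddition.

And how much energy should the step release? The forecaster reasoned that a carbonyl pi bond traded for a carbon-oxygen sigma bond would pay less than in the all-carbon case. It expected an exothermic step all the same.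

What does the calculation say about the climb? The transition state is endo, and its reacting atoms form a ring of six atoms. For the energies, what follows is electronic energy at ωB97M-V/def2-TZVP on geometries from B3LYP-D3(BJ)/def2-SVP in the gas phase, with each barrier counted from the separated molecules, wherever nothing else is named. The calculation arrives at a barrier that comes to 24.6 kcal/mol in electronic energy above the separated molecules at ωB97M-V/def2-TZVP//B3LYP-D3(BJ)/def2-SVP in the gas phase. The blind forecast of 31.0 kcal/mol for the barrier in electronic energy above the separated molecules at ωB97M-V/def2-TZVP//B3LYP-D3(BJ)/def2-SVP in the gas phase turned out 6.4 kcal/mol too high.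

How does that number move with the level, on the same geometries? Side by side, the barrier in electronic energy above the separated molecules in the gas phase, always with the saddle point and the minima on both sides as optimised at B3LYP-D3(BJ)/def2-SVP, comes to 18.6 kcal/mol at B3LYP-D3(BJ)/def2-SVP, 18.0 kcal/mol at B3LYP-D3(BJ)/6-31G(d), 23.7 kcal/mol at M06-2X/6-311+G(d,p), 25.8 kcal/mol at ωB97X-D/def2-TZVP and 24.6 kcal/mol at ωB97M-V/def2-TZVP. Each value can then be set against the level of the geometries themselves. In electronic energy in the gas phase, the change from B3LYP-D3(BJ)/def2-SVP to B3LYP-D3(BJ)/6-31G(d)//B3LYP-D3(BJ)/def2-SVP moves the barrier, counted from the separated molecules, by 0.6 kcal/mol: the two values count as about the same. Next, in electronic energy in the gas phase, the change from B3LYP-D3(BJ)/def2-SVP to M06-2X/6-311+G(d,p)//B3LYP-D3(BJ)/def2-SVP raises the barrier, counted from the separated molecules, by 5.1 kcal/mol. Third, in electronic energy in the gas phase, the change from B3LYP-D3(BJ)/def2-SVP to ωB97X-D/def2-TZVP//B3LYP-D3(BJ)/def2-SVP raises the barrier, counted from the separated molecules, by 7.2 kcal/mol.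

Where does the step lead? The path ends in a reaction energy that comes to -25.0 kcal/mol in electronic energy between the minima at the two ends of the path at ωB97M-V/def2-TZVP//B3LYP-D3(BJ)/def2-SVP in the gas phase. The calculation also reports a reaction energy that comes to -24.2 kcal/mol in electronic energy between the minima at the two ends of the path at B3LYP-D3(BJ)/def2-SVP in the gas phase. It further reports a reaction energy that comes to -29.2 kcal/mol in electronic energy between the separate, relaxed molecules of the two sides at ωB97M-V/def2-TZVP//B3LYP-D3(BJ)/def2-SVP in the gas phase. The blind forecast of -20.0 kcal/mol for the reaction energy in electronic energy between the separate, relaxed molecules of the two sides at ωB97M-V/def2-TZVP//B3LYP-D3(BJ)/def2-SVP in the gas phase turned out 9.2 kcal/mol too high.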